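Look first at what is drawn. The amino member starts from `Cc1coc(O)c1N`, the methyl member from `Cc1coc(O)c1C`, and the full labelled step of the amino member reads `C[c:9]1[cH:2]o[c:6](O)[c:1]1N>>C[C:9]1=[C:1](N)[C@@:6]2(O)O[C@H:2]21`. Which groups sit on the reacting atoms? C6 carries the hydroxyl group and is bonded to the ring oxygen. C2 carries a hydrogen and is bonded to the same oxygen. C9 carries a methyl group in both members. C1 carries the one group that varies. You can see that C6-C2 forms across the five-membered ring, so the ring oxygen ends up in a three-membered ring and the four carbons in a four-membered one. C1 takes no part in the new bond, but it is bonded directly to C6.

What would you say from the structures alone? The forecaster reasoned that the lone pair of the amino group feeds into the conjugated ring of the starting material and stabilizes it. It reasoned that at the transition state this donation would be partly cut. The methyl group was thought to be indifferent to the change. The forecaster expected a small offset from repulsion between the neighbouring amino and hydroxyl groups, and it expected the loss of delocalization to outweigh that offset. The methyl member should therefore react over the lower barrier, by a stated gap.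

Now we need energies, and the convention comes along: unless something else is named, an energy here is an electronic energy at ωB97M-V/def2-TZVP on geometries from B3LYP-D3(BJ)/def2-SVP in the gas phase, and a barrier is counted from the minimum at the reactant end of the path. The calculation gives the difference directly: the barrier in electronic energy above the minimum at the reactant end of the path at ωB97M-V/def2-TZVP//B3LYP-D3(BJ)/def2-SVP in the gas phase of the amino member lies 1.8 kcal/mol below that of the methyl member. On the direction: the blind forecast that the methyl member would have the lower barrier does not hold: the barrier in electronic energy above the minimum at the reactant end of the path at ωB97M-V/def2-TZVP//B3LYP-D3(BJ)/def2-SVP in the gas phase for the methyl member, 87.7 kcal/mol, is higher than that for the amino member, 85.9 kcal/mol. On the size of the gap: the blind forecast of 2.0 kcal/mol for the gap by which the methyl member would lie below the other, both barriers taken in electronic energy above the minimum at the reactant end of the path at ωB97M-V/def2-TZVP//B3LYP-D3(BJ)/def2-SVP in the gas phase, came out 3.8 kcal/mol too large.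

How far has the new bond come at each transition state? A word on the measure: the bond orders are of Wiberg's kind, in the IAO basis, at B3LYP-D3(BJ)/def2-SVP. For C6-C2 the calculation finds that the share of its change in bond order that C6-C2 has made at the transition state of the amino member, 37%, is smaller than that at the transition state of the methyl member, 43%. As for the position along the path, the transition state of the amino member is early, and the transition state of the methyl member is central.

Where does the step end? According to the calculation, the reaction energy in electronic energy between the minima at the two ends of the path at ωB97M-V/def2-TZVP//B3LYP-D3(BJ)/def2-SVP in the gas phase for the amino member, 53.5 kcal/mol, is lower than that for the methyl member, 59.6 kcal/mol.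

And what do the geometries' own energies say? For one compound the calculation gives an 88.2 kcal/mol barrier in electronic energy above the minimum at the reactant end of the path at B3LYP-D3(BJ)/def2-SVP in the gas phase for the amino member. For its partner it gives a 90.9 kcal/mol barrier in electronic energy above the minimum at the reactant end of the path at B3LYP-D3(BJ)/def2-SVP in the gas phase for the methyl member.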